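What the forecaster could see was the drawn structures and the bonds that change; it could see no number of the calculation. Partner A is `[CH3:4][CH2:7][C:8](=[O:1])O`, which bears O1, C4, C7 and C8, and partner B is `C[OH:2]`, which bears O2 and H2. The product is `C[O:2][CH2:7][C:8]([CH3:4])(O)[OH:1]`. C8-C4 forms, C7-O2 forms and O1-H2 forms, while C7-C4 breaks and O2-H2 breaks. C8-O1 drops to a single bond. The methyl carbon C4 thus moves from C7 to the carboxyl carbon C8, O2 attaches to C7, and H2 passes from O2 to O1. At the transition state these reacting atoms form a ring of six atoms.

The forecaster reasoned that five bonds changing at once would demand a highly reorganized assembly. It reasoned that a methyl shift between these carbons would have no lone pair or carbocation to stabilize the bridging carbon. The forecaster thought that C7 would not be electron-poor enough to pull in an alcohol oxygen. It judged that the hydroxyl group on C8 would donate density into the carbonyl and make C8 less electrophilic toward the incoming methyl. From these points the forecaster inferred a figure for the barrier. The forecaster judged that the product would lie uphill of the reactants, so the transition state should resemble the product. The attack of O2 on C7 and the transfer of H2 were expected to have progressed a long way at a late saddle point. For the migrating methyl the forecaster pictured a bridged arrangement. C7-C4 should be somewhat longer than C8-C4, and both should be stretched beyond a normal carbon-carbon single bond.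

The energy of the step comes next. Barriers are counted from the separated molecules; unless something else is named they are given in electronic energy, in the gas phase, at ωB97M-V/def2-TZVP//B3LYP-D3(BJ)/def2-SVP. A first estimate is a barrier of 80.2 kcal/mol in electronic energy above the separated molecules at B3LYP-D3(BJ)/def2-SVP in the gas phase. The final figure is a barrier of 83.6 kcal/mol in electronic energy above the separated molecules at ωB97M-V/def2-TZVP//B3LYP-D3(BJ)/def2-SVP in the gas phase. The blind forecast of 75.0 kcal/mol for the barrier in electronic energy above the separated molecules at ωB97M-V/def2-TZVP//B3LYP-D3(BJ)/def2-SVP in the gas phase lies 8.6 kcal/mol under the calculated value. The cost can be split between the two partners. The electronic distortion energy of partner A at B3LYP-D3(BJ)/def2-SVP in the gas phase, 102.9 kcal/mol, is larger than that of partner B, 2.3 kcal/mol. Set against this stands an electronic interaction energy of -25.1 kcal/mol between the two distorted partners at the transition state at B3LYP-D3(BJ)/def2-SVP in the gas phase.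

The geometry of the saddle point follows. The optimised structure has C8-C4 measuring 1.77 Å at the transition state. The forecast of 1.95 Å for C8-C4 is 0.18 Å longer than the calculated value. On the side of C7 the path has C7-C4 measuring 1.53 Å at the reactant end of the path and then C7-C4 measuring 2.18 Å at the transition state. The forecast of 2.05 Å for C7-C4 is 0.13 Å shorter than the calculated value and counts as a hit. Around the rest of the ring the saddle point shows C7-O2 measuring 2.10 Å, O1-H2 measuring 1.60 Å and O2-H2 measuring 1.03 Å.

Bond orders are Wiberg bond orders in the IAO basis and charges are IAO charges, at B3LYP-D3(BJ)/def2-SVP. Between the partners, partner A has taken up 0.09 e of charge at the transition state, and partner B has given up 0.09 e of charge at the transition state. In the carbon skeleton, C8-C4 stands at 60% of its change in bond order at the transition state, and C7-C4 stands at 70% of its change in bond order. At the incoming oxygen, C7-O2 stands at 31% of its change in bond order. Around the moving proton, O2-H2 stands at 15% of its change in bond order, and O1-H2 stands at 14% of its change in bond order. Along the path O1-H2 and O2-H2 change together. The path runs in one stage, and the several forming and breaking bonds have made 38% of their change in bond order on average at the transition state. The remaining question is the position of the saddle point on the path. The blind forecast that the transition state would be late does not hold: the saddle point is early.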